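`C/[N:6]=[CH:5]\C.[H]/[N:3]=[CH:1]/N`

The ring in which the bonds change holds four atoms at the saddle point, C1, N3, C5 and N6, and it belongs to the step `C/[N:6]=[CH:5]\C.[H]/[N:3]=[CH:1]/N>>C[N:6]1[C@H:5](C)[NH:3][C@@H:1]1N`. Two molecules stand on the left, each with one carbon-nitrogen double bond. In `C/[CH:5]=[N:6]\C` that bond is C5-N6, with a methyl group on each of its two atoms. In `[H]/[N:3]=[CH:1]/N` it is C1-N3, with an amino group on C1 and a hydrogen on N3. The drawn product settles which atoms must meet: C5-N3 forms and N6-C1 forms, while C5-N6 drops to a single bond and C1-N3 drops to a single bond.

The saddle point and the minima on both sides were optimised at B3LYP-D3(BJ)/def2-SVP. The levels B3LYP/def2-SVP and M06-2X/def2-TZVP are single points on those geometries. This leaves two questions for this one saddle point. What does each change of level do to the barrier, and how high is the barrier at each level?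

What follows is electronic energy at B3LYP-D3(BJ)/def2-SVP in the gas phase wherever nothing else is named, with each barrier counted from the separated molecules.

Two of the levels differ by the dispersion term alone, and that is the place to start. At B3LYP-D3(BJ)/def2-SVP, in electronic energy, the D3(BJ) dispersion term lowers the barrier, counted from the separated molecules, by 5.8 kcal/mol.

The third level carries another name and another basis set. In electronic energy in the gas phase, the change from B3LYP-D3(BJ)/def2-SVP to M06-2X/def2-TZVP//B3LYP-D3(BJ)/def2-SVP raises the barrier, counted from the separated molecules, by 4.0 kcal/mol.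

The shifts are told, and the barriers themselves come next, in the same order of levels. With the saddle point and the minima on both sides kept as optimised at B3LYP-D3(BJ)/def2-SVP, the barrier in electronic energy above the separated molecules in the gas phase comes to 47.1 kcal/mol at B3LYP-D3(BJ)/def2-SVP, 52.9 kcal/mol at B3LYP/def2-SVP and 51.1 kcal/mol at M06-2X/def2-TZVP.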